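Start with the bonds, class. In `O=C[N:4]1[O:5][CH2:6]1` you have a ring of three atoms as drawn: N4, O5 and C6, with a formyl group on N4. The product is `O=C[N+:4]([O-:5])=[CH2:6]`. What has to happen? C6-O5 breaks. C6-N4 rises to a double bond. In the drawn product N4 carries a positive formal charge and O5 a negative one, and O5 stays attached to N4 alone. No new bond has to be made, so the whole step is the opening of a ring. At the saddle point the reacting atoms form a ring of three atoms.

Now you need an energy, and an energy is always an energy at some level. Here is the convention for today: barriers are counted from the minimum at the reactant end of the path; unless something else is named they are given in electronic energy, in the gas phase, at B3LYP-D3(BJ)/def2-SVP. The saddle point and the minima on both sides were optimised at that level; every other level you meet below is a single point on those structures.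

How high is the climb to the point where the ring opens? The optimised path has a barrier in electronic energy above the minimum at the reactant end of the path at B3LYP-D3(BJ)/def2-SVP in the gas phase that comes to 35.3 kcal/mol. And where does the path end? It ends with a reaction energy of -10.9 kcal/mol in electronic energy between the minima at the two ends of the path at B3LYP-D3(BJ)/def2-SVP in the gas phase.

What happens to these two numbers when the level is changed? Which way does each shift go, and by how much? Take the levels one by one. You begin by leaving out the dispersion term and keeping the basis set. That single point has a barrier in electronic energy above the minimum at the reactant end of the path at B3LYP/def2-SVP//B3LYP-D3(BJ)/def2-SVP in the gas phase that comes to 35.6 kcal/mol. For the shift, going from B3LYP-D3(BJ)/def2-SVP to B3LYP/def2-SVP//B3LYP-D3(BJ)/def2-SVP, in electronic energy in the gas phase, moves the barrier, counted from the minimum at the reactant end of the path, by 0.3 kcal/mol, which counts as about the same. The same level yields a reaction energy of -10.4 kcal/mol in electronic energy between the minima at the two ends of the path at B3LYP/def2-SVP//B3LYP-D3(BJ)/def2-SVP in the gas phase.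

Next on your list is a level with another functional and another basis set. Here the calculation finds a barrier in electronic energy above the minimum at the reactant end of the path at M06-2X/def2-TZVP//B3LYP-D3(BJ)/def2-SVP in the gas phase that comes to 43.8 kcal/mol. Set against the starting level, going from B3LYP-D3(BJ)/def2-SVP to M06-2X/def2-TZVP//B3LYP-D3(BJ)/def2-SVP, in electronic energy in the gas phase, raises the barrier, counted from the minimum at the reactant end of the path, by 8.5 kcal/mol. What about the two ends of the path? Between them this level puts a reaction energy of -3.9 kcal/mol in electronic energy between the minima at the two ends of the path at M06-2X/def2-TZVP//B3LYP-D3(BJ)/def2-SVP in the gas phase.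

One level remains. It comes out with a barrier in electronic energy above the minimum at the reactant end of the path at ωB97M-V/def2-TZVP//B3LYP-D3(BJ)/def2-SVP in the gas phase that comes to 40.6 kcal/mol, and beside it stands a reaction energy of -5.0 kcal/mol in electronic energy between the minima at the two ends of the path at ωB97M-V/def2-TZVP//B3LYP-D3(BJ)/def2-SVP in the gas phase. As for the shift, going from B3LYP-D3(BJ)/def2-SVP to ωB97M-V/def2-TZVP//B3LYP-D3(BJ)/def2-SVP, in electronic energy in the gas phase, raises the barrier, counted from the minimum at the reactant end of the path, by 5.3 kcal/mol.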